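`O=[S:4]1(=O)[CH2:5][CH:2]=[C:1](c2ncco2)[C@H:6]1c1ccccc1`

Two bonds have to break: C5-S4 and C6-S4. S4 leaves with its two oxygens as sulfur dioxide. C2-C1 drops to a single bond, and C5-C2 and C1-C6 each rise to a double bond. For the oxazol-2-yl member the whole change is `O=[S:4]1(=O)[CH2:5][CH:2]=[C:1](c2ncco2)[C@H:6]1c1ccccc1>>O=[S:4]=O.c1ccc(/[CH:6]=[C:1](\c2ncco2)[CH:2]=[CH2:5])cc1`.

What has to be known before any energy is asked for? What the seven members share, and where they part. All seven reactants are five-membered rings with one sulfur in the ring, and they differ in one group only. That group stands on C1, and C1 is bonded to C2 and to C6. C1 has no bond to S4. A phenyl group stands on C6 in every member.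

The varied groups sort by the atoms that meet C1. Three members put a methylene carbon there: the cyanomethyl member `N#CCC1=CCS(=O)(=O)[C@@H]1c1ccccc1`, the ethyl member `CCC1=CCS(=O)(=O)[C@H]1c1ccccc1` and the methoxymethyl member `COCC1=CCS(=O)(=O)[C@@H]1c1ccccc1`. Two put a ring there: the oxazol-2-yl member `O=S1(=O)CC=C(c2ncco2)[C@H]1c1ccccc1` and the cyclopropyl member `O=S1(=O)CC=C(C2CC2)[C@H]1c1ccccc1`. The last two place a carbon with three fluorines, in the trifluoromethyl member `O=S1(=O)CC=C(C(F)(F)F)[C@H]1c1ccccc1`, and a carbon with two oxygens, in the methoxycarbonyl member `COC(=O)C1=CCS(=O)(=O)[C@@H]1c1ccccc1`.

Do these differences reach the barrier at all? Drawings cannot tell, and a sceptic waits for numbers. Energies are given in electronic energy at ωB97M-V/def2-TZVP//B3LYP-D3(BJ)/def2-SVP in the gas phase, unless something else is named, and a barrier is counted from the reactant at its lowest located minimum. In rising order of the barrier in electronic energy above the reactant at its lowest located minimum at ωB97M-V/def2-TZVP//B3LYP-D3(BJ)/def2-SVP in the gas phase: the cyclopropyl member, 30.7 kcal/mol; the methoxymethyl member, 32.2 kcal/mol, and the oxazol-2-yl member, 32.2 kcal/mol, and the trifluoromethyl member, 32.4 kcal/mol, and the cyanomethyl member, 32.6 kcal/mol, and the ethyl member, 32.8 kcal/mol, and the methoxycarbonyl member, 33.2 kcal/mol, about the same. The seven members cover a range of 2.5 kcal/mol between the lowest and the highest value of the barrier in electronic energy above the reactant at its lowest located minimum at ωB97M-V/def2-TZVP//B3LYP-D3(BJ)/def2-SVP in the gas phase in the series.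

What about the energy of the whole reaction? The three groups with a methylene carbon come first. One of them stands at a reaction energy for the cyanomethyl member of 16.4 kcal/mol in electronic energy between the separate, relaxed molecules of the two sides at ωB97M-V/def2-TZVP//B3LYP-D3(BJ)/def2-SVP in the gas phase. Next comes a reaction energy for the ethyl member of 18.8 kcal/mol in electronic energy between the separate, relaxed molecules of the two sides at ωB97M-V/def2-TZVP//B3LYP-D3(BJ)/def2-SVP in the gas phase. The third shows a reaction energy for the methoxymethyl member of 19.0 kcal/mol in electronic energy between the separate, relaxed molecules of the two sides at ωB97M-V/def2-TZVP//B3LYP-D3(BJ)/def2-SVP in the gas phase. Of the two ring groups, one stands at a reaction energy for the oxazol-2-yl member of 18.5 kcal/mol in electronic energy between the separate, relaxed molecules of the two sides at ωB97M-V/def2-TZVP//B3LYP-D3(BJ)/def2-SVP in the gas phase. The other shows a reaction energy for the cyclopropyl member of 17.6 kcal/mol in electronic energy between the separate, relaxed molecules of the two sides at ωB97M-V/def2-TZVP//B3LYP-D3(BJ)/def2-SVP in the gas phase. Of the last pair, one has a reaction energy for the trifluoromethyl member of 19.5 kcal/mol in electronic energy between the separate, relaxed molecules of the two sides at ωB97M-V/def2-TZVP//B3LYP-D3(BJ)/def2-SVP in the gas phase. The other has a reaction energy for the methoxycarbonyl member of 19.0 kcal/mol in electronic energy between the separate, relaxed molecules of the two sides at ωB97M-V/def2-TZVP//B3LYP-D3(BJ)/def2-SVP in the gas phase.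

The next thing to examine is the pair of bonds that break. Bond orders are Wiberg bond orders in the IAO basis and charges are IAO charges, at B3LYP-D3(BJ)/def2-SVP. How far have C5-S4 and C6-S4 come at the saddle point? Across the series, the transition state is central in all seven members. On average the two breaking bonds stand at 53% of their change in bond order at the transition state of the cyclopropyl member, and on average the two breaking bonds stand at 56% of their change in bond order at the transition state of the methoxycarbonyl member.

How evenly do the bonds change? The methoxymethyl group and the methoxycarbonyl group both hold a methoxy unit as drawn, and they can be set beside each other. The calculation finds a synchronicity of 0.91 at the transition state of the methoxymethyl member and a synchronicity of 0.98 at the transition state of the methoxycarbonyl member.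

What do the two lengths look like, member by member, and what can be read from a pair of them? Two members carry a statement on progress beside their lengths. C6-S4 at the transition state of the ethyl member, 2.26 Å, is shorter than C5-S4, 2.32 Å, and at the transition state of the ethyl member, C5-S4 and C6-S4 are about equally far along. C5-S4 at the transition state of the methoxycarbonyl member, 2.31 Å, is shorter than C6-S4, 2.37 Å, and C6-S4 and C5-S4 are about equally far along at the transition state of the methoxycarbonyl member. For the other five members the lengths stand by themselves. C5-S4 at the transition state of the cyclopropyl member, 2.35 Å, is longer than C6-S4, 2.23 Å, and C6-S4 at the transition state of the oxazol-2-yl member, 2.29 Å, is shorter than C5-S4, 2.35 Å. In the optimised structure with the cyano group, C6-S4 at the transition state of the cyanomethyl member, 2.28 Å, is shorter than C5-S4, 2.35 Å. C5-S4 at the transition state of the trifluoromethyl member, 2.27 Å, is shorter than C6-S4, 2.40 Å, and C6-S4 at the transition state of the methoxymethyl member, 2.38 Å, is longer than C5-S4, 2.26 Å.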